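Start with the ring of atoms in which the bonds change, and find it in this reaction: `C[C:2]1=[C:6](C)C[O:7][C:3](=O)O1>>C[C:2]1([C:6]2(C)C[O:7]2)O[C:3]1=O`. In this step, as in every member of its class, a carbon-carbon bond forms, a carbon-oxygen bond forms, a carbon-oxygen bond breaks and a carbon-carbon double bond becomes a single bond; the members are steps that start from one molecule, all from a public data set and recomputed here. Of a structure only the changing bonds, and which of them have an atom in common, decide on membership; 10 non-hydrogen atoms is the largest member's size.

What are you looking at on the left? It is a cyclic carbonate, a six-membered ring of C2, C6, a methylene carbon, O7, C3 and an unlabelled ring oxygen. C3 is the carbonyl carbon, bonded to O7 and to that ring oxygen. C2 bears a methyl group and the ring oxygen. C6 bears a methyl group and the methylene carbon, which carries O7. The double bond lies between C2 and C6. Which atoms make up the ring of bond change? They are C2, C3, O7 and C6, four atoms at the saddle point. What happens along its sides? C3-O7 breaks, C3-C2 forms, C6-O7 forms, and C2-C6 drops to a single bond. And what do you have on the right? You have two new three-membered rings, joined by C2-C6. One holds C2, C3 and the ring oxygen, with C3 as its carbonyl carbon. The other holds C6, O7 and the methylene carbon.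

In this class one molecule passes through the saddle point; its barriers here are measured from the minimum at the reactant end of the path, at B3LYP-D3(BJ)/def2-SVP, gas phase, on that level's own geometries and harmonic frequencies. At absolute zero the vibrations still hold energy, the zero-point energy; its change up to the saddle point corrects the electronic barrier. A correction of -2.9 kcal/mol leads from this step's barrier of 92.9 kcal/mol in electronic energy to 90.0 kcal/mol with zero-point energy. 120 of this class's steps give a median correction of -2.5 kcal/mol; their middle four fifths span -3.4 kcal/mol to -1.7 kcal/mol; the step told here lies inside that range. To estimate a further step of this class, take 2.5 kcal/mol off its electronic barrier and expect to be within 0.9 kcal/mol, as for at least four in five counted steps. Here: 90.4 kcal/mol with the median correction, 90.0 kcal/mol by the calculation: 0.4 kcal/mol apart, inside the margin.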